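`FC(F)(F)[C:1]([O:7][CH2:8][C:6](C1CC1)=[CH2:2])=[NH:4]`

The trifluoromethyl group sits on C1, the carbon that carries both O7 and N4. The cyclopropyl group sits on C6, the middle carbon of an allyl unit with the methylene ends C8 and C2. C8 carries O7, while C2 is the terminal carbon of the drawn double bond. The step is drawn as `FC(F)(F)[C:1]([O:7][CH2:8][C:6](C1CC1)=[CH2:2])=[NH:4]>>FC(F)(F)[C:1](=[O:7])[NH:4][CH2:2][C:6](C1CC1)=[CH2:8]`. The step drawn here, read from left to right, is a [3,3]-sigmatropic rearrangement of an allylic imidate to an amide (the Overman type). In this drawing N4-C2 forms and O7-C8 breaks. C1-O7 rises to a double bond and N4-C1 drops to a single bond. On the allyl side, C8-C6 rises to a double bond and C6-C2 drops to a single bond. At the saddle point, the calculation has the reacting atoms in a ring of six atoms, in a chair. How high is the barrier at this saddle point? What happens to the number from one kind of energy to the next? From where is the barrier counted, and where does the step lead?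

Unless the sentence names something else, read every energy as electronic energy at ωB97M-V/def2-TZVP on geometries from B3LYP-D3(BJ)/def2-SVP in the gas phase and every barrier as measured from the reactant at its lowest located minimum. The opening figure for the saddle point is a barrier that comes to 37.8 kcal/mol above the reactant at its lowest located minimum, in electronic energy at ωB97M-V/def2-TZVP//B3LYP-D3(BJ)/def2-SVP in the gas phase. Zero-point energy is the vibrational energy that a molecule retains at absolute zero. With this term included, the calculation arrives at a barrier that comes to 36.3 kcal/mol above the reactant at its lowest located minimum, in electronic energy with zero-point energy at ωB97M-V/def2-TZVP//B3LYP-D3(BJ)/def2-SVP in the gas phase. At B3LYP-D3(BJ)/def2-SVP in the gas phase, electronic energy with zero-point energy in place of electronic energy lowers the barrier, counted from the reactant at its lowest located minimum, by 1.5 kcal/mol. Enthalpy comes next, with a barrier that comes to 36.0 kcal/mol above the reactant at its lowest located minimum, in enthalpy at ωB97M-V/def2-TZVP//B3LYP-D3(BJ)/def2-SVP in the gas phase. At B3LYP-D3(BJ)/def2-SVP in the gas phase, enthalpy in place of electronic energy lowers the barrier, counted from the reactant at its lowest located minimum, by 1.8 kcal/mol. The harmonic treatment of free energy gives a barrier that comes to 36.6 kcal/mol above the reactant at its lowest located minimum, in free energy (harmonic, 1 atm) at ωB97M-V/def2-TZVP//B3LYP-D3(BJ)/def2-SVP in the gas phase. The treatment of low modes is the next choice, and here the computed value is a barrier that comes to 36.6 kcal/mol above the reactant at its lowest located minimum, in free energy (low modes after Grimme, 1 atm) at ωB97M-V/def2-TZVP//B3LYP-D3(BJ)/def2-SVP in the gas phase. The standard state comes after that, and the harmonic treatment now yields a barrier that comes to 36.6 kcal/mol above the reactant at its lowest located minimum, in free energy (harmonic, 1 M) at ωB97M-V/def2-TZVP//B3LYP-D3(BJ)/def2-SVP in the gas phase. Both choices applied at once yield a barrier that comes to 36.6 kcal/mol above the reactant at its lowest located minimum, in free energy (low modes after Grimme, 1 M) at ωB97M-V/def2-TZVP//B3LYP-D3(BJ)/def2-SVP in the gas phase. At B3LYP-D3(BJ)/def2-SVP in the gas phase, free energy (low modes after Grimme, 1 M) in place of electronic energy lowers the barrier, counted from the reactant at its lowest located minimum, by 1.2 kcal/mol.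

The zero used so far is the reactant at its lowest located minimum. The minimum at the reactant end of the path is a starting point of its own. From that second zero, the saddle point stands at a barrier that comes to 29.9 kcal/mol above the minimum at the reactant end of the path, in electronic energy at ωB97M-V/def2-TZVP//B3LYP-D3(BJ)/def2-SVP in the gas phase.

The path ends with a reaction energy that comes to -24.3 kcal/mol between the minima at the two ends of the path, in electronic energy at ωB97M-V/def2-TZVP//B3LYP-D3(BJ)/def2-SVP in the gas phase. The geometry level gives a reaction energy that comes to -25.5 kcal/mol between the minima at the two ends of the path, in electronic energy at B3LYP-D3(BJ)/def2-SVP in the gas phase.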